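Let us put on the board what the forecaster could see, and what it had no access to. It had the two reactants, `C[CH:3]=[O:9]` and `C[CH:1]1CC=[C:2]1[CH3:7]`, the product `C[CH:3]([OH:9])[CH:1](C)CC=[C:2]=[CH2:7]`, and the list of bonds that change. It had no number from the calculation.

We read the structures ourselves. The aldehyde carries C3 and O9. The other reactant is a four-membered ring with one double bond, a methyl group on C1, and the methyl carbon C7 on C2, with H7 on C7. Between reactants and product, C3-C1 forms and O9-H7 forms, while C1-C2 breaks and C7-H7 breaks. In the product the small ring is gone, C2 sits in the middle of an allene, and O9 bears the former H7. At the transition state the reacting atoms form a ring of six atoms.

Now the forecast. The forecaster reasoned that a single bond standing in for the usual double bond of an ene partner should give poor overlap. It expected C2 to have to rehybridise toward linear while the small ring keeps it bent. It also thought that the methyl group on C1 would get in the way of the incoming aldehyde carbon, and that a plain aldehyde would be a weak partner for this kind of transfer. On all these counts the forecaster expected a high barrier. For the geometry, the forecaster pictured ring opening and carbon-carbon bond formation as well under way, so it expected a fairly short C3-C1 distance. It thought that growing negative character on O9 would then pull H7 over, so that C7-H7 should be clearly stretched. The forecaster judged that release of the small ring would be weighed against the cost of making an allene, so it expected energetics near balance. With that, it guessed a central transition state.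

The RGD1 data set reports no path followed from this saddle point at a DFT level; it assigned the saddle point to this reaction with a trained classifier. The saddle point and the energies are the set's: electronic energies at B3LYP-D3/TZVP in the gas phase, each side as the set optimised it, each molecule on its own. Ours, at B3LYP-D3(BJ)/def2-SVP on the set's geometries, are the bond orders (Wiberg, IAO basis) and the IAO charges.

We begin with the new carbon-carbon bond. The optimised saddle point has C3-C1 at 2.37 Å at the transition state, and the forecast of 2.00 Å for C3-C1 was 0.37 Å too short. Next we ask about the bond to the hydrogen. Here we find C7-H7 at 1.20 Å. The forecast of 1.35 Å for C7-H7 was 0.15 Å too long, which counts as a hit. The other two distances complete the six-membered picture: O9-H7 at 1.46 Å and C1-C2 at 2.45 Å.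

How far has each bond come in bond order? For the two forming bonds, C3-C1 stands at 37% of its change in bond order, and O9-H7 stands at 28% of its change in bond order. For the two breaking ones, C1-C2 stands at 63% of its change in bond order, and C7-H7 stands at 34% of its change in bond order. The ring bond stands out on the board: C1-C2 is further along than C3-C1 at the transition state, and C1-C2 is further along than C7-H7 at the transition state. Averaging is the program's job, and on average the four forming and breaking bonds stand at 41% of their change in bond order at the transition state. Alongside it we note a synchronicity of 0.81 at the transition state. On the look of the saddle point, the blind forecast that the transition state would be central holds: the saddle point is central.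

That leaves the energies. Between the two sides the calculation gives a -6.3 kcal/mol reaction energy. For the way back we write down a reverse barrier of 83.7 kcal/mol above the product. In the forward direction there is a barrier above the separate reactants that comes to 77.4 kcal/mol, and the blind forecast of 62.0 kcal/mol for the barrier was 15.4 kcal/mol too low. A second calculation, at the more reliable ωB97M-V/def2-TZVP//B3LYP-D3(BJ)/def2-SVP and with each molecule at its lowest located minimum, gives this step a forward barrier of 86.5 kcal/mol.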